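`C[C@:4]1(c2ccc([N+](=O)[O-])cc2)[CH:1]=[CH:3][CH2:6]1`

Question: which bonds change between the labelled atoms in this step, and what barrier does the calculation give for it?

At C4 of the reactant sit a methyl group and a para-nitrophenyl group, as the drawn reaction shows: `C[C@:4]1(c2ccc([N+](=O)[O-])cc2)[CH:1]=[CH:3][CH2:6]1>>C/[C:4](c1ccc([N+](=O)[O-])cc1)=[CH:1]/[CH:3]=[CH2:6]`. As drawn, from left to right, this step is an electrocyclic ring opening of a cyclobutene.

The ring of the reactant has four carbon atoms. Its members are C4, C1, C3 and C6, and C1 and C3 share its one double bond. C1 and C3 each bear one hydrogen, and C6 is a methylene carbon with two hydrogens, so the aryl and methyl groups both stand on C4, at one end of the bond that breaks. C4 has four carbon neighbours, namely the methyl carbon, the aryl carbon, C1 and C6, and it is drawn as a stereocentre. The nitro group stands para to the aryl carbon bonded to C4. It is drawn with a positive nitrogen and a negative oxygen, so the molecule as a whole is neutral.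

One bond breaks: C4-C6, the ring bond between the substituted carbon and the methylene carbon. C4-C1 rises to a double bond, C3-C6 rises to a double bond, and C1-C3 drops to a single bond. No connection forms between atoms that were apart in the reactant. The bonds to the methyl group, to the aryl group and within the nitro group stay as drawn.

The product is an open-chain diene with the ring gone. C6 is now a terminal methylene, and C4 is no longer a stereocentre: it bears the methyl and aryl groups on its double bond, with the methyl group drawn trans to C3 and the aryl group cis to it.

B3LYP-D3(BJ)/def2-SVP for energies, geometries and harmonic frequencies alike, an ideal gas at 298.15 K and 1 atm; in this class one molecule passes through the saddle point, and barriers count from the reactant at its lowest located minimum. Added here are the changes in zero-point energy and thermal enthalpy and the entropy term, which is minus the temperature times the change in entropy. In electronic energy 31.9 kcal/mol, in free energy 30.0 kcal/mol: this reaction's correction comes to -1.9 kcal/mol. 208 reactions of the class are counted: their median correction is -1.8 kcal/mol, and four of five run from -2.5 kcal/mol to -1.3 kcal/mol; here it lies inside that range. What to try on a further reaction of the class: take off 1.8 kcal/mol, allow a margin of 0.7 kcal/mol; at least four cases in five stayed inside that. For this reaction the median correction gives 30.1 kcal/mol, the computed barrier 30.0 kcal/mol: a gap of 0.1 kcal/mol, inside the margin.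

How often such an estimate holds was counted on some computed cases of the class; for further cases it may hold less often.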